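Let us start with what the forecaster could see: the structures, the bonds that change, the level and the medium, and none of the numbers of the calculation. We put the step on the board as `C[C:7]1=[C:6](C2CCCC2)[CH2:2][C:5](=O)[O:4][CH2:9]1>>C[C:7]([C:6](C1CCCC1)=[CH2:2])=[CH2:9].O=[C:5]=[O:4]`. As drawn, from left to right, this step is a retro-hetero-Diels-Alder loss of carbon dioxide from a 3,6-dihydro-2-pyranone to a diene.

Let us walk through the left side together. The six-membered ring runs from C7 through C6, C2, C5, O4 and C9 and back to C7. C7 carries the methyl group, C6 carries the cyclopentyl group, and C5 is the carbonyl carbon. C6-C7 is the double bond of the ring. Going to the right side, C2-C5 and C9-O4 break. C2-C6 and C7-C9 each rise to a double bond, C6-C7 drops to a single bond, and O4-C5 rises to a double bond in the carbon dioxide that leaves.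

Now we follow the forecaster, who had only this drawing. The forecaster reasoned that two bonds would have to stretch beyond their normal lengths before the transition state could be reached. It expected the methyl and cyclopentyl groups to have a small net effect on the barrier. It guessed a single figure for the barrier from these thoughts. The forecaster thought C9-O4 would be the more polar and more easily stretched bond. It expected the oxygen to gain stabilization on becoming part of the carbon dioxide, so C9-O4 should be the more advanced of the two. C2-C5 should trail and should be less extended in relative terms. The forecaster guessed a length for each. Both bonds should stand between bonded and separated, and both fragments should be only partly formed. The forecaster concluded that the transition state should be central.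

Now we turn to the calculation. The saddle point it locates has a single imaginary frequency of 439i cm-1. The carbon-carbon bond gives us C2-C5 measuring 1.52 Å at the reactant end of the path and then C2-C5 measuring 1.73 Å at the transition state. The forecast of 2.25 Å for C2-C5 came out 0.52 Å too long. On the carbon-oxygen side we have C9-O4 measuring 1.43 Å at the reactant end of the path and then C9-O4 measuring 2.25 Å at the transition state. The forecast of 2.05 Å for C9-O4 came out 0.20 Å too short.

How high does the path climb to reach that structure? What follows is enthalpy at M06-2X/def2-TZVP on geometries from B3LYP-D3(BJ)/def2-SVP in the gas phase wherever nothing else is named, with each barrier counted from the reactant at its lowest located minimum. For the overall step we write down a reaction energy of 1.2 kcal/mol in enthalpy between the separate, relaxed molecules of the two sides at M06-2X/def2-TZVP//B3LYP-D3(BJ)/def2-SVP in the gas phase. The climb itself comes out as a barrier of 43.4 kcal/mol in enthalpy above the reactant at its lowest located minimum at M06-2X/def2-TZVP//B3LYP-D3(BJ)/def2-SVP in the gas phase. The blind forecast of 40.0 kcal/mol for the barrier in enthalpy above the reactant at its lowest located minimum at M06-2X/def2-TZVP//B3LYP-D3(BJ)/def2-SVP in the gas phase came out 3.4 kcal/mol too low.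

That leaves the look of the transition state, and we take it bond by bond. Charges are IAO charges and bond orders are Wiberg bond orders in the IAO basis, at B3LYP-D3(BJ)/def2-SVP. The bond order of C9-O4 at the transition state, 0.25, is smaller than that of C2-C5, 0.66. Around the ring the structure has C2-C6 with a bond order of 1.25 at the transition state, C7-C9 with a bond order of 1.52 and O4-C5 with a bond order of 1.52. Beside these stands C6-C7 with a bond order of 1.33. Taking each breaking bond on its own, C2-C5 has covered 32% of the way to its product bond order, and C9-O4 has covered 73% of the way to its product bond order. On average the two breaking bonds stand at 52% of their change in bond order. The blind forecast that the transition state would be central holds: this is a central transition state.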